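`C[N+:4](=[NH:3])[NH-:2].[CH2:7]=[CH2:9]`

Two bonds have to be made here, N3-C7 and N2-C9, and neither exists in the starting pair. Nothing on our list breaks outright; instead, N3-N4 drops to a single bond and C7-C9 drops to a single bond. Let us put the two partners on the board, `C[N+:4](=[NH:3])[NH-:2]` and `[CH2:7]=[CH2:9]`, and read them slowly.

In the first partner, N4 carries the methyl group and the formal positive charge. It is joined by a double bond to N3 and by a single bond to N2, which carries the formal negative charge. Each of the two outer nitrogens has one hydrogen. The second partner is just two methylene ends, C7 and C9, joined by a double bond. Now the product, `C[N:4]1[NH:3][CH2:7][CH2:9][NH:2]1`. Going round its ring, we pass N4, N3, C7, C9 and N2 and come back to N4, so a five-membered ring has closed. The methyl group is still on N4, and the formal charges of the first partner are gone from the drawing.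

That leaves two things open on the board. Where along the path does the transition state lie? And do the two new bonds change together, or one after the other?

We need two conventions before any values go up. Here they are: unless something else is named, an energy here is an electronic energy at B3LYP-D3(BJ)/def2-SVP in the gas phase, and a barrier is counted from the complex of the two partners. Also, the bond orders are of Wiberg's kind, in the IAO basis.

We start with the saddle point, where the reacting atoms form a ring of five atoms. For its place on the path, the transition state comes at 55% of the stretch of the path in which the bonds change, and judged by how far the bond changes have come, the transition state is central. The two forming distances are what we want to look at on this structure. At 55% of the stretch of the path in which the bonds change the electronic energy at B3LYP-D3(BJ)/def2-SVP in the gas phase is 15.0 kcal/mol above the complex of the two partners, with N3-C7 at 2.07 Å (bond order 0.45), N2-C9 at 2.14 Å (0.43).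

How high is this point? The climb comes out in the calculation as a barrier of 15.0 kcal/mol in electronic energy above the complex of the two partners at B3LYP-D3(BJ)/def2-SVP in the gas phase. Right beside it we write a barrier of 18.0 kcal/mol in electronic energy above the complex of the two partners at ωB97M-V/def2-TZVP//B3LYP-D3(BJ)/def2-SVP in the gas phase.

Now for the second question, which puts N3-C7 and N2-C9 side by side. Along the path N3-C7 and N2-C9 change together. We can also mark on the board where each bond reaches its midpoint of change: N3-C7 is half changed at 58% of the stretch of the path in which the bonds change, and N2-C9 is half changed at 60% of that stretch.

Next we move on toward the product end, with the same two distances in view and the ring of the product on the board beside them. At 98% of the stretch of the path in which the bonds change the electronic energy at B3LYP-D3(BJ)/def2-SVP in the gas phase is 16.6 kcal/mol below the complex of the two partners, with N3-C7 at 1.58 Å (bond order 0.95), N2-C9 at 1.62 Å (0.93).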